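`FC(F)(F)[C:1]1=[CH:8]CCC1.C[C:5](=[O:9])[O:4][OH:6]>>FC(F)(F)[C@:1]12CCC[C@H:8]1[O:6]2.C[C:5]([OH:9])=[O:4]`

`COC[C:1]1=[CH:8]CCC1.C[C:5](=[O:9])[O:4][OH:6]>>COC[C@:1]12CCC[C@H:8]1[O:6]2.C[C:5]([OH:9])=[O:4]`

Each of the two reactions drawn here, read from left to right, is an epoxidation of an alkene by a peracid (the Prilezhaev reaction).

The single change between the two structures is the group on C1: a trifluoromethyl group in the trifluoromethyl member, a methoxymethyl group in the methoxymethyl member. C1 is one of the two alkene carbons that receive oxygen, and the changed group stands directly on this reacting atom. In the trifluoromethyl group, one carbon carries three fluorine atoms; in the methoxymethyl group, a methylene carbon links the ring to an ether oxygen that bears a methyl group. The alkene in each member is a cyclopentene, a five-membered carbon ring. Its double bond joins C1 to C8, which bears one hydrogen. The partner in both members is peracetic acid, where C5 carries a methyl group, the carbonyl oxygen O9 and O4, and O4 is bonded to O6, which holds H6. The bonds C1-O6 and C8-O6 form, and C1-C8 drops to a single bond. O6-O4 and O6-H6 break, and H6-O9 forms. C5-O9 drops to a single bond, and O4-C5 rises to a double bond. One product is the epoxide, with a three-membered ring of two carbons and one oxygen fused to the carbon ring. The other is acetic acid.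

The numbers compared are electronic energies in the gas phase; which barrier is the lower is said only for gaps over 1.0 kcal/mol; the zero of both barriers is the separated molecules; one set of geometries, from B3LYP-D3(BJ)/def2-SVP, serves both levels. The barriers at M06-2X/def2-TZVP are 28.8 kcal/mol for the trifluoromethyl member and 22.8 kcal/mol for the methoxymethyl member; the methoxymethyl member's is the lower by 6.0 kcal/mol. At ωB97M-V/def2-TZVP one finds a barrier of 24.4 kcal/mol for the trifluoromethyl member and of 18.8 kcal/mol for the methoxymethyl member, a gap of 5.6 kcal/mol with the methoxymethyl member as the lower. Set against M06-2X/def2-TZVP, ωB97M-V/def2-TZVP moves the trifluoromethyl member's barrier by -4.4 kcal/mol and the methoxymethyl member's by -4.0 kcal/mol; with its sign, as the methoxymethyl member's barrier less the trifluoromethyl member's, the gap reads -6.0 kcal/mol and then -5.6 kcal/mol: a move of 0.4 kcal/mol. For the 570 pairs counted in this class, which 412 reactions make up, barriers move by 4.1 kcal/mol in the median, gaps by 0.2 kcal/mol, each taken without its sign; in eight of ten pairs the gap moves by 0.5 kcal/mol at most; of the 443 pairs whose gap is called at M06-2X/def2-TZVP, the order at ωB97M-V/def2-TZVP is the same in 422, the reverse in none and too close to call in 21; this pair is one of those counted. When a further pair of the class is taken up, what the gap is at M06-2X/def2-TZVP serves as the estimate at ωB97M-V/def2-TZVP, and eight of ten stay within 0.5 kcal/mol of that; a barrier by itself moves by 4.1 kcal/mol in the median, at least twice as far as a gap (0.2 kcal/mol); these numbers are on the change of level alone, not on how true either level is. This pair's gap moves by 0.4 kcal/mol, within the allowance of 0.5 kcal/mol; the pair's order holds: the methoxymethyl member has the lower barrier at M06-2X/def2-TZVP and at ωB97M-V/def2-TZVP.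

How often such an estimate holds was counted on some computed cases of the class; for further cases it may hold less often.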